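Start with what sits on and next to the reacting atoms in `COc1ccc([C:4](=[CH2:8])[CH2:3][O:2][S@@:1](C)=O)cc1>>COc1ccc([C:4]([CH2:8][S@:1](C)(=O)=[O:2])=[CH2:3])cc1`. The step drawn here, read from left to right, is a [2,3] rearrangement of an allyl sulfinate to an allyl sulfone. In the reactant, sulfur S1 bears a methyl group, a second oxygen drawn with a double bond, and O2 drawn with a single bond, and S1 is drawn as a stereocentre. O2 links S1 to C3, a methylene carbon. C3 is joined by a single bond to C4. C4 carries a phenyl ring with a methoxy group in the para position, and it is doubly bonded to C8, a terminal methylene carbon with two hydrogens. The atoms S1, O2, C3, C4 and C8 lie in an open chain, with sulfur at one end and C8 at the other. Between reactant and product, the C8-S1 bond forms and the C3-O2 bond breaks. C8-C4 drops to a single bond, C4-C3 rises to a double bond, and O2-S1 rises to a double bond. S1 now bears the methyl group, C8 and two doubly bonded oxygens; C8 is a methylene carbon between S1 and C4, and C3 is the terminal methylene carbon of the alkene on C4. At the saddle point the reacting atoms form a ring of five atoms. Geometries from B3LYP-D3(BJ)/def2-SVP; on them electronic energies in the gas phase, barriers from the reactant at its lowest located minimum. From B3LYP/def2-SVP to B3LYP-D3(BJ)/def2-SVP this step's barrier goes from 37.2 kcal/mol to 35.6 kcal/mol: by -1.6 kcal/mol. That move has a median of -1.1 kcal/mol in its class (38 steps computed alike) and runs from -2.2 kcal/mol to -0.3 kcal/mol in eight of ten: this step lies inside that span. For a next step of this class computed alike, add the class's median to its barrier at B3LYP/def2-SVP and allow 1.1 kcal/mol either way for the barrier at B3LYP-D3(BJ)/def2-SVP: eight of ten or more of the counted steps lay inside. Left as it stands, this step's 37.2 kcal/mol at B3LYP/def2-SVP lies 1.6 kcal/mol from its barrier at B3LYP-D3(BJ)/def2-SVP; once the median is added the distance is 0.5 kcal/mol (the sum: 36.1 kcal/mol): within the allowance. This step does not belong to the 38 steps counted.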